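The frontier orbital energies of the two molecules in `F[c:6]1nc[cH:3][n:4][n:5]1.FC(F)(F)c1cccc(C[C:7]#[CH:1])c1>>FC(F)(F)c1cccc(C[c:7]2[cH:3]cn[c:6](F)[cH:1]2)c1.[N:4]#[N:5]` open this case. Partner A is `F[c:6]1nc[cH:3][n:4][n:5]1`, which bears C3, N4, N5 and C6, and partner B is `[CH:1]#[C:7]Cc1cccc(C(F)(F)F)c1`, which bears C1 and C7. Among the occupied orbitals, the calculation places the HOMO of partner A at -7.1 eV at B3LYP-D3(BJ)/def2-SVP beside the HOMO of partner B at -7.2 eV at B3LYP-D3(BJ)/def2-SVP. Among the empty ones stand the LUMO of partner A at -2.7 eV at B3LYP-D3(BJ)/def2-SVP and the LUMO of partner B at -1.0 eV at B3LYP-D3(BJ)/def2-SVP. Which pairing of an occupied with an empty orbital has the narrower separation? The gap from the HOMO of partner B to the LUMO of partner A at B3LYP-D3(BJ)/def2-SVP, 4.6 eV, is smaller than the gap from the HOMO of partner A to the LUMO of partner B at B3LYP-D3(BJ)/def2-SVP, 6.0 eV.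

Partner A is a six-membered ring with three nitrogen atoms. N4 and N5 stand side by side in it, C6 bears the fluorine and C3 a hydrogen. Partner B ends in a carbon-carbon triple bond: C1 carries a hydrogen, and C7 carries the methylene link to a benzene ring with a trifluoromethyl group. Read from left to right, two bonds form, C6-C1 and C3-C7, and two break, C6-N5 and N4-C3. N4 and N5 leave as dinitrogen, and the fluorine stays on C6. The product ring is six-membered and holds one nitrogen atom.

The step drawn here, read from left to right, is a Diels-Alder reaction of a triazine or pyridazine with an alkyne in which dinitrogen leaves in the same kinetic step. From the saddle point the path followed at this level leads down to the aromatic ring and dinitrogen; at the bicyclic adduct's geometry, far below the saddle point, it crosses a nearly flat shelf, falling only a little, without stopping at a minimum: on this path cycloaddition and loss of dinitrogen are one step.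

That leaves open questions of geometry and timing. How long are the two new contacts at the transition state, how much have the ring bonds stretched, and which bonds change ahead of which? The optimised structure has C6-C1 at 2.08 Å and C3-C7 at 2.22 Å and C6-N5 at 1.38 Å and N4-C3 at 1.38 Å at the transition state. For the two ring bonds, the path begins with a C6-N5 distance of 1.33 Å at the reactant end of the path and an N4-C3 distance of 1.33 Å.

How far has each bond come? For that measure, charges are IAO charges and bond orders are Wiberg bond orders in the IAO basis, at B3LYP-D3(BJ)/def2-SVP. Taking the new bonds, C6-C1 has covered 28% of the way to its product bond order at the transition state, and C3-C7 has covered 23% of the way to its product bond order. Among the ring bonds, C6-N5 has covered 16% of the way to its product bond order, and N4-C3 has covered 14% of the way to its product bond order. At the transition state, C6-N5 and N4-C3 are about equally far along. Over the reacting framework, the four forming and breaking bonds have made 20% of their change in bond order on average at the transition state, and this is an early transition state.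

Which bonds move ahead of which along the path? As for the sequence, along the path C6-C1 changes before C6-N5, and along the path C3-C7 changes before N4-C3. Along the path C6-N5 and N4-C3 change together. What of the overall shape of the path? The path runs in two stages through a single transition state, with no minimum between them.

Which partner supplies electrons at this point? The calculation finds that partner B has given up 0.08 e of charge at the transition state, and partner A has taken up 0.08 e of charge at the transition state.

Only now do the energies come in. From here on, the level is ωB97M-V/def2-TZVP//B3LYP-D3(BJ)/def2-SVP in the gas phase, the energies are given in free energy (harmonic, 1 M) and a barrier is counted from the separated molecules, unless something else is named. How high is the climb? The calculation arrives at a barrier that comes to 33.4 kcal/mol above the separated molecules, in free energy (harmonic, 1 M) at ωB97M-V/def2-TZVP//B3LYP-D3(BJ)/def2-SVP in the gas phase. What does it cost to bend each partner into shape, and what comes back from their interaction? The 23.9 kcal/mol of electronic energy to distort partner A, the 12.7 kcal/mol of electronic energy to distort partner B and the electronic interaction energy of -18.7 kcal/mol between them add up to the barrier of 17.9 kcal/mol in electronic energy above the separated molecules at B3LYP-D3(BJ)/def2-SVP in the gas phase. Where does the step end? Its close comes with a reaction energy that comes to -98.5 kcal/mol between the separate, relaxed molecules of the two sides, in free energy (harmonic, 1 M) at ωB97M-V/def2-TZVP//B3LYP-D3(BJ)/def2-SVP in the gas phase.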